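The question is how high the barrier of the step `C[S@:9](=[O:4])[CH2:8]/[CH:3]=[CH:6]/c1cccnc1>>C[S:9][O:4][C@H:6](c1cccnc1)[CH:3]=[CH2:8]` stands and what its transition state looks like. The forecaster had the structures, the bonds that change, the level and the medium to go on. Of the calculation's numbers it saw none.

The structures can be read directly. In the reactant S9 carries a methyl group, O4 and C8. C8 is joined to C3, and C3 is double-bonded to C6, which bears the pyridine ring. In the product O4 stands between S9 and C6, while C3 and C8 make up a terminal double bond. C6-O4 forms and C8-S9 breaks. C3-C8 rises to a double bond, C6-C3 drops to a single bond, and S9-O4 drops to a single bond. The step drawn here, read from left to right, is a [2,3]-sigmatropic rearrangement of an allylic sulfoxide or selenoxide (the Mislow-Evans type).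

The forecaster reasoned that conjugation between the pyridine ring and the double bond of C3 and C6 would stabilise the reactant. The forecaster argued that this conjugation would be lost in the product. The sulfur-oxygen linkage of the product was thought to be weaker than that of the reactant. The forecaster concluded that both effects would make the forward step uphill in free energy. The forecaster inferred that an uphill step should have a late transition state. The forming C6-O4 should then be advanced and the breaking C8-S9 should be stretched. The forecaster assumed that the ring on C6 would delocalise positive character developing there. That effect was thought to keep the barrier from being prohibitive. The forecaster guessed a figure for the barrier and one for each of these two bonds.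

Now to the calculation. The saddle point carries a single imaginary frequency of 191i cm-1. The path has a single stage. C6-O4 makes up 57% of the stretching of the two forming and breaking bonds in the imaginary mode, and C8-S9 makes up 43% of the stretching of the two forming and breaking bonds in the imaginary mode.

The carbon-oxygen bond of the product has a C6-O4 distance of 1.43 Å at the product end of the path, and the saddle point has a C6-O4 distance of 2.05 Å at the transition state. The forecast of 2.05 Å for C6-O4 came out exactly right, which counts as a hit. The bond to sulfur starts from a C8-S9 distance of 1.90 Å at the reactant end of the path and reaches a C8-S9 distance of 2.61 Å at the transition state. The forecast of 2.45 Å for C8-S9 came out 0.16 Å too short.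

For the electronic picture, the charges are IAO charges and the bond orders are of Wiberg's kind, in the IAO basis, at B3LYP-D3(BJ)/def2-SVP. The sulfur atom appears as S9 with a charge of 1.03 e at the reactant end of the path and then as S9 with a charge of 0.62 e at the transition state. The oxygen atom appears as O4 with a charge of -0.86 e at the reactant end of the path and then as O4 with a charge of -0.68 e at the transition state. The two bonds that form and break show a bond order of 0.37 for C6-O4 and a bond order of 0.27 for C8-S9. The remaining three bonds of the ring show a bond order of 1.57 for C3-C8, a bond order of 1.35 for C6-C3 and a bond order of 1.14 for S9-O4. C6-O4 has covered 37% of the way to its product bond order, and C8-S9 has covered 66% of the way to its product bond order. C8-S9 is further along than C6-O4 at the transition state, and along the path C8-S9 changes before C6-O4. On average the two forming and breaking bonds stand at 52% of their change in bond order at the transition state, and the step has a synchronicity of 0.72 at the transition state. As to the place of the saddle point on the path, the blind forecast that the transition state would be late does not hold: the transition state is central.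

That leaves the energies, and here barriers are counted from the reactant at its lowest located minimum; unless something else is named they are given in free energy (low modes after Grimme, 1 atm), in the gas phase, at ωB97M-V/def2-TZVP//B3LYP-D3(BJ)/def2-SVP. Between the two sides the calculation gives a reaction energy of 3.9 kcal/mol in free energy (low modes after Grimme, 1 atm) between the separate, relaxed molecules of the two sides at ωB97M-V/def2-TZVP//B3LYP-D3(BJ)/def2-SVP in the gas phase. On the geometries optimised at B3LYP-D3(BJ)/def2-SVP, the saddle point's and those of the minima on both sides, the barrier in free energy (low modes after Grimme, 1 atm) above the reactant at its lowest located minimum in the gas phase comes to 12.0 kcal/mol at B3LYP-D3(BJ)/def2-SVP, 19.4 kcal/mol at M06-2X/6-311+G(d,p), 19.7 kcal/mol at M06-2X/6-31G(d), 20.7 kcal/mol at ωB97X-D/6-311+G(d,p) and 25.6 kcal/mol at ωB97M-V/def2-TZVP. The blind forecast of 27.0 kcal/mol for the barrier in free energy (low modes after Grimme, 1 atm) above the reactant at its lowest located minimum at ωB97M-V/def2-TZVP//B3LYP-D3(BJ)/def2-SVP in the gas phase came out 1.4 kcal/mol too high, which counts as a hit.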